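`Fc1ccc([Se@:9]([CH2:4][CH3:2])=[O:8])cc1`

Which bonds does this step make and break, between which named atoms, and what margin belongs on a further step of its class? Selenium Se9 carries three groups in the reactant: the oxygen O8 by a double bond, an ethyl group through its methylene carbon C4, and a benzene ring with a fluorine para to Se9. Next to C4 stands the methyl carbon C2, and H2 is one of its three hydrogens. The reaction as drawn is `Fc1ccc([Se@:9]([CH2:4][CH3:2])=[O:8])cc1>>[CH2:2]=[CH2:4].Fc1ccc([Se:9][OH:8])cc1`. As drawn, from left to right, this step is a selenoxide syn elimination. The reactant, `[CH3:2][CH2:4][Se@:9](=[O:8])c1ccc(F)cc1`, is drawn with a stereo mark at Se9. The product side holds two molecules. One is ethene, `[CH2:2]=[CH2:4]`, built from C2 and C4, each with two hydrogens. The other is `Fc1ccc([Se:9][OH:8])cc1`, in which Se9 has two neighbours, the ring and O8, and O8 bears the former H2; this molecule has no stereo mark. The new bond is H2-O8, as H2 passes from C2 to O8. The bond H2-C2 is lost, and C4-Se9 breaks, which detaches the two-carbon unit from selenium. C2-C4 rises to a double bond, and O8-Se9 drops to a single bond.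

The comparison is of electronic energies in the gas phase; only the level of the energy changes: the geometries are those of B3LYP-D3(BJ)/def2-SVP; by reaction energy is meant the difference between the separate, relaxed molecules of the two sides. For this step the calculation gives a reaction energy of 5.4 kcal/mol at M06-2X/def2-TZVP and of 6.1 kcal/mol at ωB97M-V/def2-TZVP; that is a shift of +0.7 kcal/mol. For this class (99 counted steps), the median shift is +1.0 kcal/mol, with eight of ten between +0.6 kcal/mol and +1.4 kcal/mol; this step, one of those counted, lies inside that span. For a further step of this class, the class's rule gives its reaction energy at ωB97M-V/def2-TZVP as the one at M06-2X/def2-TZVP plus 1.0 kcal/mol, allowing 0.4 kcal/mol, as far as that span reaches from the median; what the margin covers is the shift's spread among the counted steps, not the error of either level. This step by the rule: 5.4 kcal/mol plus 1.0 kcal/mol comes to 6.4 kcal/mol; the calculation at ωB97M-V/def2-TZVP has 6.1 kcal/mol, a gap of 0.3 kcal/mol, inside the margin.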